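`FC(F)[S@@:2]([S:6][CH3:9])=[O:7]`

Notes for later. The ring in which the bonds change has five atoms at the saddle point: H9, C9, S6, S2, O7. The step as drawn: `FC(F)[S@@:2]([S:6][CH3:9])=[O:7]>>[CH2:9]=[S:6].FC(F)[S:2][OH:7]`. The step drawn here, read from left to right, is a syn elimination of a thiosulfinate over five centres, giving a thiocarbonyl compound and a sulfenic acid. In the reactant, `[CH3:9][S:6][S@@:2](=[O:7])C(F)F`, S2 is a stereocentre as drawn and carries a difluoromethyl group, a double bond to O7 and a single bond to S6. S6 links S2 to the methyl carbon C9, and H9 is one of the three hydrogens on C9. H9-C9 breaks and H9-O7 forms. S6-S2 breaks as well. C9-S6 rises to a double bond and S2-O7 drops to a single bond. New in the products: `[CH2:9]=[S:6]` has the methylene end C9 double-bonded to S6, which bears nothing else; `[OH:7][S:2]C(F)F` has the former H9 on O7, and S2 now bears O7 and the difluoromethyl group. The two barriers told here count from the reactant at its lowest located minimum; in this class one molecule passes through the saddle point; all at B3LYP-D3(BJ)/def2-SVP in the gas phase, the geometries and harmonic frequencies too. A barrier with zero-point energy is the electronic barrier plus the change in the energy that vibrations retain at absolute zero. A barrier of 14.0 kcal/mol with zero-point energy stands beside this step's electronic barrier of 17.5 kcal/mol: the correction is -3.5 kcal/mol. The corrections of 96 counted steps of the class have a median of -3.5 kcal/mol; four fifths lie from -3.9 kcal/mol to -3.3 kcal/mol; the step told here lies inside that range. The rule to carry over: electronic barrier less 3.5 kcal/mol gives the barrier with zero-point energy, within 0.4 kcal/mol for at least four in five counted steps. 17.5 kcal/mol less 3.5 kcal/mol leaves 14.0 kcal/mol; computed: 14.0 kcal/mol; the gap, 0.0 kcal/mol, lies inside the margin. The def2-SVP basis is too small for the bonds of oxidised sulfur. This step's electronic barrier is better taken from ωB97M-V/def2-TZVP, which on the same geometries gives 28.3 kcal/mol.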